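Read from the drawn structures, the reactant `N[C:4](N)=[N:8]/[C:5](O)=[CH:1]/O` is an open chain. C4 carries two amino groups and is double-bonded to N8. N8 is singly bonded to C5, which bears a hydroxyl group and is double-bonded to C1. C1 carries a hydrogen and a second hydroxyl group. The two ends of this four-atom sequence, C4 and C1, are unbonded in the reactant.

In the product `N[C:4]1(N)[N:8]=[C:5](O)[C@H:1]1O` the bond C4-C1 forms. C5-C1 drops to a single bond, C5-N8 rises to a double bond, and C4-N8 drops to a single bond. C4 ends with four single bonds, two of them to the amino groups, and C1 becomes a stereocentre. At the saddle point the reacting atoms form a ring of four atoms. The saddle point and the minima on both sides of it were optimised at B3LYP-D3(BJ)/def2-SVP; every other level discussed below is a single point on those structures.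

Two questions are open. How high is the climb to this saddle point, and how does the number move when the level changes? A convention comes beforehand: unless something else is named, an energy here is an electronic energy at B3LYP-D3(BJ)/def2-SVP in the gas phase, and a barrier is counted from the minimum at the reactant end of the path.

For the closure of the chain the calculation gives a 40.8 kcal/mol barrier in electronic energy above the minimum at the reactant end of the path at B3LYP-D3(BJ)/def2-SVP in the gas phase. The energy change across the step comes out as a reaction energy of 19.7 kcal/mol in electronic energy between the minima at the two ends of the path at B3LYP-D3(BJ)/def2-SVP in the gas phase.

What does the nearest variation in name give for the same climb? The calculation then gives a 41.2 kcal/mol barrier in electronic energy above the minimum at the reactant end of the path at B3LYP/def2-SVP//B3LYP-D3(BJ)/def2-SVP in the gas phase. For the size of this change, at B3LYP-D3(BJ)/def2-SVP, in electronic energy, the D3(BJ) dispersion term moves the barrier, counted from the minimum at the reactant end of the path, by 0.4 kcal/mol, which counts as about the same. The energy change across the step is then a reaction energy of 20.1 kcal/mol in electronic energy between the minima at the two ends of the path at B3LYP/def2-SVP//B3LYP-D3(BJ)/def2-SVP in the gas phase.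

One variation remains. Here the calculation gives a 41.4 kcal/mol barrier in electronic energy above the minimum at the reactant end of the path at M06-2X/def2-TZVP//B3LYP-D3(BJ)/def2-SVP in the gas phase, and for the energy change across the step a reaction energy of 15.4 kcal/mol in electronic energy between the minima at the two ends of the path at M06-2X/def2-TZVP//B3LYP-D3(BJ)/def2-SVP in the gas phase. What is shown concerns these three levels and this single saddle point only. For the climb, in electronic energy in the gas phase, the change from B3LYP-D3(BJ)/def2-SVP to M06-2X/def2-TZVP//B3LYP-D3(BJ)/def2-SVP moves the barrier, counted from the minimum at the reactant end of the path, by 0.6 kcal/mol, which counts as about the same.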